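`CCOC(=O)[C:5]1=[C:1](C(=O)OC)[C:8](=[O:6])[C:4](=[O:2])[O:10]1`

Start with the two bonds that have to break, O10-C4 and C4-C8, and read them off the reaction as drawn: `CCOC(=O)[C:5]1=[C:1](C(=O)OC)[C:8](=[O:6])[C:4](=[O:2])[O:10]1>>CCOC(=O)[C:5]([C:1](C(=O)OC)=[C:8]=[O:6])=[O:10].[C-:4]#[O+:2]`. As drawn, from left to right, this step is a loss of carbon monoxide from a furan-2,3-dione to an alpha-oxoketene. What is the reactant? It is `CCOC(=O)[C:5]1=[C:1](C(=O)OC)[C:8](=[O:6])[C:4](=[O:2])[O:10]1`, a five-membered ring. Walk round it and you meet O10, C5, C1, C8 and C4, and then O10 again. C5 and C1 share the ring's carbon-carbon double bond. C5 bears the ethyl ester group as well as O10, and C1 bears the methyl ester group. C8 carries O6 as a ketone oxygen. C4 carries O2 as a carbonyl oxygen and is also bonded to the ring oxygen O10, the arrangement of a cyclic ester. Where do the two breaks sit? Both end at C4. O10-C4 breaks and the ring opens. C4-C8 breaks, and that severs the one remaining link between C4 and the rest of the molecule. No new bond joins atoms that were apart on the left: every other change is a change of order between atoms already bonded. What becomes of C4 and O2? They leave as `[C-:4]#[O+:2]`, carbon monoxide, in which C4-O2 is a triple bond. What remains is the open chain `CCOC(=O)[C:5](=[O:10])[C:1](=[C:8]=[O:6])C(=O)OC`. O10-C5 rises to a double bond: O10, a ring oxygen on the left, is now a ketone oxygen on C5, which still bears the ethyl ester group. C1-C5 drops to a single bond. C8-C1 rises to a double bond, and C8, still double-bonded to O6, is now the middle carbon of the ketene, whose other end, C1, bears the methyl ester group. Counted from the reactant at its lowest located minimum: electronic energies, gas phase, geometries from B3LYP-D3(BJ)/def2-SVP throughout. The barrier of this step: 23.3 kcal/mol at M06-2X/def2-TZVP; 22.9 kcal/mol at ωB97M-V/def2-TZVP; the move, -0.4 kcal/mol. In its class, 219 steps computed alike, the same change comes to -1.0 kcal/mol in the median and to between -1.5 kcal/mol and -0.4 kcal/mol in eight of ten: this step lies at the upper edge of that span. What to allow for on a next step of this class computed alike: 0.6 kcal/mol around the barrier at M06-2X/def2-TZVP with the class's median added, as in eight of ten or more of these steps. Tried on this step: 22.3 kcal/mol expected, 22.9 kcal/mol found at ωB97M-V/def2-TZVP: off by 0.6 kcal/mol, inside the allowance.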